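Start with the groups at the reacting atoms in `N[C:6]1=[N:5][C:1](=O)[C:9](O)(O)N1>>N[C:6]1([N:5]=[C:1]=O)N[C:9]1(O)O`. Sorted by what happens to the bonds, this step stands with steps that start from one molecule, from two public data sets, recomputed at one level, in which likewise a carbon-carbon bond forms, a carbon-carbon bond breaks, a carbon-nitrogen single bond becomes a double bond and a carbon-nitrogen double bond becomes a single bond. Of a structure only the changing bonds, and which of them have an atom in common, decide on membership; 10 non-hydrogen atoms is the largest member's size. The reactant is a five-membered ring: C6, N5, C1, C9 and a ring nitrogen bearing one hydrogen, which closes back onto C6. C6 carries an amino group and a double bond to N5. C1 is a carbonyl carbon, with its oxygen doubly bonded and N5 and C9 as its two ring neighbours. C9 carries two hydroxyl groups on the one carbon. The ring nitrogen is the one atom that C6 and C9 share as a neighbour. In this step C9-C6 forms, a new bond across the ring between the two carbons on either side of that nitrogen. C9-C1 breaks, which parts the diol carbon from the carbonyl carbon. C1-N5 rises to a double bond and C6-N5 drops to a single bond. The reacting atoms C1, N5, C6 and C9 form a ring of four atoms at the saddle point. New in the product is a three-membered ring of C6, C9 and the ring nitrogen. C6 is now a saturated ring carbon bearing the amino group and N5, and N5 and C1 make up an isocyanate group on it. C9 is a ring carbon bearing two hydroxyl groups. In this class one molecule passes through the saddle point; its barriers here are measured from the minimum at the reactant end of the path, at B3LYP-D3(BJ)/def2-SVP, on that level's own geometries and harmonic frequencies, the gas ideal at 1 atm, 298.15 K. Zero-point energy, thermal enthalpy and entropy all change on the way up; the first two changes, and minus the temperature times the third, make the electronic barrier a free energy of activation. The electronic barrier of this step, 79.2 kcal/mol, becomes 76.2 kcal/mol in free energy: the correction amounts to -3.0 kcal/mol. Taken alone the entropy term amounts to -0.3 kcal/mol; with one molecule, translation is kept and rotation nearly so, and what changes is vibration. Among 139 steps of this class the correction runs from -4.0 kcal/mol to -0.6 kcal/mol in four cases of five, with -2.2 kcal/mol as its median; the step told here lies inside that range. A margin of 1.8 kcal/mol around the electronic barrier less 2.2 kcal/mol took in at least four in five of these steps: keep it for a further step. The rule's answer for this step is 77.0 kcal/mol, the calculated barrier 76.2 kcal/mol; they part by 0.8 kcal/mol: inside the margin.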